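At the reacting atoms of `C/[N+:4]([CH2-:1])=[CH:7]/C#N.C[CH:3]=[CH2:6]>>C[N:4]1[CH2:1][C@@H:3](C)[CH2:6][C@@H:7]1C#N`, the groups are these: a cyano group and one hydrogen on C7, a methyl group and one hydrogen on C3, and hydrogens alone on the methylene ends C1 and C6, while N4 between C1 and C7 carries a methyl group. As drawn, from left to right, this step is a 1,3-dipolar cycloaddition of an azomethine ylide to an alkene. The ylide `[CH2-:1]/[N+:4](C)=[CH:7]\C#N` has a formal positive charge on N4 and a formal negative charge on C1, with a double bond from N4 to C7. The alkene `[CH2:6]=[CH:3]C` is propene, with its double bond between C3 and C6. The product `C[C@H:3]1[CH2:6][C@H:7](C#N)[N:4](C)[CH2:1]1` is a neutral five-membered ring of N4, C1, C3, C6 and C7. New on the product side: C7-C6 forms, and C1-C3 forms. C6-C3 drops to a single bond. The double bond at N4 is gone as well, and both formal charges with it. No pair of atoms bonded on the left ends up apart on the right. C3 and C7 are stereocentres in the product, each drawn with a defined configuration. One set of geometries, optimised at B3LYP-D3(BJ)/def2-SVP, serves both levels; the comparison is of electronic energies in the gas phase; reaction energies are differences between the separate, relaxed molecules of the two sides. The reaction energy of this step is -50.4 kcal/mol at B3LYP/def2-SVP, -56.6 kcal/mol at B3LYP-D3(BJ)/def2-SVP, a shift of -6.2 kcal/mol. Over 449 counted steps of this class, the same change of level shifts the reaction energy by -8.0 kcal/mol in the median, by -9.3 kcal/mol to -6.5 kcal/mol in eight of ten; among those counted, this step lies over that span. On a further step of the class, the reaction energy at B3LYP-D3(BJ)/def2-SVP is estimated as the one at B3LYP/def2-SVP less 8.0 kcal/mol, with a margin of 1.5 kcal/mol, as far as that span reaches from the median; the margin tells how well the one level can stand in for the other in this class, not how accurate either is. Applied to this step, the rule turns -50.4 kcal/mol into -58.4 kcal/mol (less 8.0 kcal/mol); the value computed at B3LYP-D3(BJ)/def2-SVP is -56.6 kcal/mol, a gap of 1.8 kcal/mol, outside the margin.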